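Student: Take one saddle point: how far does its barrier differ from one level of theory to the next?

Tutor: Start with the drawing, `Fc1ccc([C:5]([CH:7]=[CH2:3])=[CH2:1])cc1.N#C/[CH:4]=[CH:6]/Cl>>N#C[C@H:4]1[CH2:1][C:5](c2ccc(F)cc2)=[CH:7][CH2:3][C@@H:6]1Cl`. C5 carries the fluorophenyl group and stands between the methylene end C1 and C7, whose other neighbour is the methylene end C3. In the second molecule, C4 carries the cyano group and C6 carries the chlorine. Two bonds form, C1-C4 and C3-C6. C6-C4 drops to a single bond, C5-C1 and C3-C7 drop to single bonds, and C7-C5 rises to a double bond. C1, C5, C7, C3, C6 and C4 make up the six-membered ring of the product. As drawn, from left to right, this step is a Diels-Alder reaction.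

The saddle point of this step is endo, with the cyano group as reference group, and there the reacting atoms form a ring of six atoms. It and the minima on both sides were optimised at B3LYP-D3(BJ)/def2-SVP; every other level here is a single point on those structures.

Three questions stay open. What does going from the geometry's own level to each of the others do to the barrier? How high is the barrier at each level? And what becomes of the reaction energy? What follows is electronic energy at B3LYP-D3(BJ)/def2-SVP in the gas phase, with each barrier counted from the separated molecules, wherever nothing else is named.

Take the levels one by one. Set against B3LYP-D3(BJ)/def2-SVP, B3LYP-D3(BJ)/def2-TZVP//B3LYP-D3(BJ)/def2-SVP raises the barrier, counted from the separated molecules, by 3.7 kcal/mol; both barriers are in electronic energy in the gas phase. Going on to the next level, set against B3LYP-D3(BJ)/def2-SVP, M06-2X/6-311+G(d,p)//B3LYP-D3(BJ)/def2-SVP raises the barrier, counted from the separated molecules, by 4.1 kcal/mol; both barriers are in electronic energy in the gas phase. After that come two levels that differ in basis set alone. Set against B3LYP-D3(BJ)/def2-SVP, PBE0-D3(BJ)/def2-SVP//B3LYP-D3(BJ)/def2-SVP lowers the barrier, counted from the separated molecules, by 1.4 kcal/mol; both barriers are in electronic energy in the gas phase. With the other basis set of that pair, set against B3LYP-D3(BJ)/def2-SVP, PBE0-D3(BJ)/def2-TZVP//B3LYP-D3(BJ)/def2-SVP raises the barrier, counted from the separated molecules, by 1.3 kcal/mol; both barriers are in electronic energy in the gas phase. The round closes with one further level: set against B3LYP-D3(BJ)/def2-SVP, ωB97M-V/def2-TZVP//B3LYP-D3(BJ)/def2-SVP raises the barrier, counted from the separated molecules, by 7.0 kcal/mol; both barriers are in electronic energy in the gas phase.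

With the shifts told, how high are the barriers themselves? Level after level on the same structures (the saddle point and the minima on both sides, from B3LYP-D3(BJ)/def2-SVP), the barrier in electronic energy above the separated molecules in the gas phase reads 11.9 kcal/mol at B3LYP-D3(BJ)/def2-SVP, 15.6 kcal/mol at B3LYP-D3(BJ)/def2-TZVP, 16.0 kcal/mol at M06-2X/6-311+G(d,p), 10.5 kcal/mol at PBE0-D3(BJ)/def2-SVP, 13.2 kcal/mol at PBE0-D3(BJ)/def2-TZVP and 18.9 kcal/mol at ωB97M-V/def2-TZVP.

Now the reaction energy, taken in the same order of levels. The step comes out with a reaction energy of -49.8 kcal/mol in electronic energy between the separate, relaxed molecules of the two sides at B3LYP-D3(BJ)/def2-SVP in the gas phase. Next stands a reaction energy of -42.1 kcal/mol in electronic energy between the separate, relaxed molecules of the two sides at B3LYP-D3(BJ)/def2-TZVP//B3LYP-D3(BJ)/def2-SVP in the gas phase. Then comes a reaction energy of -51.7 kcal/mol in electronic energy between the separate, relaxed molecules of the two sides at M06-2X/6-311+G(d,p)//B3LYP-D3(BJ)/def2-SVP in the gas phase. The pair that shares a functional opens with a reaction energy of -59.6 kcal/mol in electronic energy between the separate, relaxed molecules of the two sides at PBE0-D3(BJ)/def2-SVP//B3LYP-D3(BJ)/def2-SVP in the gas phase. Its second member has a reaction energy of -53.2 kcal/mol in electronic energy between the separate, relaxed molecules of the two sides at PBE0-D3(BJ)/def2-TZVP//B3LYP-D3(BJ)/def2-SVP in the gas phase. The round closes with a reaction energy of -50.7 kcal/mol in electronic energy between the separate, relaxed molecules of the two sides at ωB97M-V/def2-TZVP//B3LYP-D3(BJ)/def2-SVP in the gas phase.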